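On seeing the two structures, the forecaster thought of a dipole adding across a triple bond. Partner A is `[CH2:6]=[N+:7]([O-:2])CC(=O)OC`, which bears O2, C6 and N7, and partner B is `[CH:1]#[C:3]COC`, which bears C1 and C3. As drawn, C6 is an unsubstituted methylene carbon doubly bonded to N7, and O2 carries the formal negative charge. C1 is the terminal carbon of the triple bond, and C3 is the internal carbon, which bears the methoxymethyl group. Two bonds form: C6-C1 and O2-C3 are the new bonds, and they close a five-membered ring in `COCC1=CCN(CC(=O)OC)O1`.

The forecaster reasoned that both new bonds would form in one transition state, though not to the same extent. It reasoned that the unsubstituted end of the dipole would be its more exposed terminus, and mistook that carbon for the more nucleophilic end, which in a nitrone such as this is the oxygen. The terminal carbon of the triple bond was thought to be the more accessible end of the other molecule, so the carbon-carbon bond was expected to be the more advanced of the two. The carbon-oxygen distance should therefore be the longer one at the saddle point.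

On the barrier, the forecaster argued that the ester group sits one carbon away from the nitrogen and would only mildly shift the levels of the dipole. The methoxymethyl group was thought to be out of conjugation with the triple bond, so the forecaster judged the triple bond essentially unactivated. It reasoned that the dipole would have to give up its delocalisation on the way to the saddle point. A moderate barrier was expected, with hardly any help from either substituent.

On the position of the saddle point, the forecaster reasoned that two pi bonds would be traded for two sigma bonds and that much heat should be released. The transition state should then come early, with both forming bonds still long.

The optimised saddle point is a ring of five reacting atoms and has a single imaginary frequency of 406i cm-1. Along the carbon-carbon contact the geometry shows C6-C1 measuring 2.17 Å at the transition state. For this distance, the forecast of 2.20 Å for C6-C1 came out 0.03 Å too long, which counts as a hit. The other contact of the ring appears as O2-C3 measuring 2.19 Å. The forecast of 2.30 Å for O2-C3 came out 0.11 Å too long, which counts as a hit.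

How far have the bonds changed at this point? As a convention, the charges are IAO charges and the bond orders are of Wiberg's kind, in the IAO basis, at B3LYP-D3(BJ)/def2-SVP. Within the ring, C6-C1 stands at 34% of its change in bond order at the transition state, and O2-C3 stands at 25% of its change in bond order. In addition, on average the two forming bonds stand at 30% of their change in bond order. Regarding the place of the saddle point on the path, the blind forecast that the transition state would be early holds: the transition state is early.

The energies remain. Throughout, energies are given in enthalpy at ωB97M-V/def2-TZVP//B3LYP-D3(BJ)/def2-SVP in the gas phase, unless something else is named, and a barrier is counted from the separated molecules. The computed product side lies at a reaction energy in enthalpy between the separate, relaxed molecules of the two sides at ωB97M-V/def2-TZVP//B3LYP-D3(BJ)/def2-SVP in the gas phase that comes to -52.6 kcal/mol. The height of the saddle point depends on the method: on the geometries optimised at B3LYP-D3(BJ)/def2-SVP, the saddle point's and those of the minima on both sides, the barrier in enthalpy above the separated molecules in the gas phase comes to 2.3 kcal/mol at B3LYP-D3(BJ)/def2-SVP, 1.4 kcal/mol at B3LYP-D3(BJ)/6-31G(d), 8.7 kcal/mol at B3LYP-D3(BJ)/def2-TZVP, 7.0 kcal/mol at PBE0-D3(BJ)/def2-TZVP and 9.3 kcal/mol at ωB97M-V/def2-TZVP. Against the value in that series from ωB97M-V/def2-TZVP, the blind forecast of 17.0 kcal/mol for the barrier in enthalpy above the separated molecules at ωB97M-V/def2-TZVP//B3LYP-D3(BJ)/def2-SVP in the gas phase came out 7.7 kcal/mol too high.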